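`CS[C:1]1=[CH:3][C@@H:11]2[CH:9]=[C:2](c3ccccc3)[C@H:7]1[C:5](=O)[O:8]2`

Which bonds have to be made and broken here? Find C7-C5 and C11-O8 in this reaction: `CS[C:1]1=[CH:3][C@@H:11]2[CH:9]=[C:2](c3ccccc3)[C@H:7]1[C:5](=O)[O:8]2>>O=[C:5]=[O:8].CS[c:1]1[cH:7][c:2](-c2ccccc2)[cH:9][cH:11][cH:3]1`. The step drawn here, read from left to right, is a retro-Diels-Alder loss of carbon dioxide from the bicyclic adduct of a 2-pyrone and an alkyne.

Start with the reactant. Its carbon ring has six members, C1, C3, C11, C9, C2 and C7, and you see two double bonds in it, C1-C3 and C2-C9. What bridges that ring? An ester link of two atoms spans from C7 to C11: C5 is a carbonyl carbon bound to C7, and O8 is the ring oxygen bound to C11. What sits at the reacting atoms? C7 carries one hydrogen and is bonded to C1 and C2, while C11 carries one hydrogen and is bonded to C3 and C9. You also find a methylsulfanyl group on C1 and a phenyl group on C2.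

Now read across the arrow. C7-C5 and C11-O8 both break, and the drawing joins no two atoms that were apart in the reactant. What is new, then? C5 and O8 leave as carbon dioxide, in which C5-O8 rises to a double bond. The six ring carbons now make up a benzene ring, where C7, with its hydrogen, stands between the methylsulfanyl carbon C1 and the phenyl carbon C2.

The geometries come from B3LYP-D3(BJ)/def2-SVP; the barriers, electronic energies in the gas phase, count from the reactant at its lowest located minimum. The barrier of this step: 12.4 kcal/mol at B3LYP-D3(BJ)/def2-SVP; 10.6 kcal/mol at B3LYP-D3(BJ)/def2-TZVP; the move, -1.8 kcal/mol. Its class, 357 steps computed alike, has a median of -1.6 kcal/mol for that change, with eight of ten from -2.0 kcal/mol to -1.3 kcal/mol: this step lies inside that span. For a next step of this class computed alike, add the class's median to its barrier at B3LYP-D3(BJ)/def2-SVP and allow 0.4 kcal/mol either way for the barrier at B3LYP-D3(BJ)/def2-TZVP: it held in eight of ten or more of these steps. Taken as it is, this step's barrier at B3LYP-D3(BJ)/def2-SVP misses the one at B3LYP-D3(BJ)/def2-TZVP by 1.8 kcal/mol; once the median is added the distance is 0.2 kcal/mol (the sum: 10.8 kcal/mol): within the allowance. This step belongs to the 357 steps counted.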